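Read as drawn, `C[C@H:4]1[CH:5]=[C:1](c2ccc(C#N)cc2)[CH2:9][C:3]1=[O:7]>>C/[CH:4]=[CH:5]/[C:1](c1ccc(C#N)cc1)=[CH2:9].[C-:3]#[O+:7]` places a methyl group on C4 and a para-cyanophenyl group on C1, with one hydrogen on C4, one on C5 and two on C9. The step drawn here, read from left to right, is a cheletropic loss of carbon monoxide from a cyclic ketone to a diene. The reactant has a five-membered carbocycle: C3, C4, C5, C1 and C9 make up the ring, and C3 is the carbonyl carbon, doubly bonded to O7. The ring neighbours of C3 are C4 and C9, both saturated carbons. C4 is a stereocentre as drawn, bearing the methyl group, one hydrogen, C3 and C5. C9 is a methylene group between C3 and C1. The one double bond of the ring is C5-C1, and C1 also carries the aryl ring, whose cyano group stands para to C1. Neither the aryl ring, the cyano group nor the methyl group has a bond that changes between the two sides of the arrow.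

Two bonds break, C4-C3 and C9-C3, and these are the two bonds that tie C3 to the ring. C3 and O7 leave as carbon monoxide, drawn with a negative formal charge on C3 and a positive one on O7. C3-O7, drawn double in the ketone, is drawn triple in carbon monoxide. No hydrogen moves. C4, C5, C1 and C9 now form an open chain: C4-C5 rises to a double bond, C1-C9 rises to a double bond, and C5-C1 drops to a single bond. The new double bond at C4 is drawn trans, C4 now bears the methyl group and one hydrogen, and C9 is a terminal methylene group.

Barriers from the reactant at its lowest located minimum, in electronic energy, in the gas phase, on geometries optimised at B3LYP-D3(BJ)/def2-SVP. 52.4 kcal/mol at B3LYP-D3(BJ)/def2-SVP, 54.3 kcal/mol at ωB97M-V/def2-TZVP: this step's barrier moves by +1.9 kcal/mol between the two. Eight of ten of the 378 steps of its class computed alike show a move between +1.2 kcal/mol and +3.4 kcal/mol, with a median of +2.5 kcal/mol: this step lies inside that span. The barrier at B3LYP-D3(BJ)/def2-SVP with the class's median added came within 1.3 kcal/mol of the barrier at ωB97M-V/def2-TZVP in eight of ten or more of these steps: allow for as much on a next step of the class. For this step the sum is 54.9 kcal/mol and the barrier at ωB97M-V/def2-TZVP 54.3 kcal/mol: 0.6 kcal/mol apart, within the allowance.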